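Exam question: in the step `CC(=O)[N-:2][N+:3](C)=[CH2:1].[CH2:4]=[CH2:5]>>CC(=O)[N:2]1[N:3](C)[CH2:1][CH2:4][CH2:5]1`, which bonds change, and how high is the barrier in each setting of the calculation?

The partner `[CH2:1]=[N+:3](C)[N-:2]C(C)=O` holds a chain of three heavy atoms, C1, N3 and N2. C1 is an unsubstituted methylene end, with two hydrogens and a double bond to N3. N3 carries a methyl group and the formal positive charge. N2, bonded to N3, carries the formal negative charge and an acetyl group, so a carbonyl carbon stands directly next to this nitrogen. The other partner, `[CH2:4]=[CH2:5]`, is ethylene: C4 and C5 are two methylene carbons joined by a double bond. Ethylene carries no substituent, so the product has one constitution as drawn.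

That product is `CC(=O)[N:2]1[CH2:5][CH2:4][CH2:1][N:3]1C`. Reading its connections, C1 is now bonded to C4, and N2 is now bonded to C5. Two bonds form, C1-C4 and N2-C5. C1-N3 drops to a single bond, and C4-C5 drops to a single bond. The nitrogen-nitrogen bond stays in place, and both nitrogens are formally neutral in the product. Each of C1, C4 and C5 keeps its two hydrogens and ends as a methylene group with four single bonds. The acetyl group and the methyl group are spectators: no bond at them changes, and they stay on their own nitrogens.

The product is a saturated five-membered ring with the two nitrogens side by side and three carbons in a row. The calculation treats the whole change as one step, with one saddle point between the complex of the two partners and the product. What remains is the height of that saddle point.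

Energies are electronic, at B3LYP-D3(BJ)/def2-SVP; the barrier is counted from the complex of the two partners; each number in a solvent rests on single points at the gas-phase geometries and is set against the gas phase; 0.5 kcal/mol or less counts as about the same. For this step the calculation gives a barrier of 5.8 kcal/mol in the gas phase. With the conductor-like model, acetonitrile raises the barrier by 1.0 kcal/mol; toluene raises it by 0.6 kcal/mol. With SMD, acetonitrile raises the barrier by 0.7 kcal/mol; toluene raises it by 0.2 kcal/mol: the second counts as about the same as in the gas phase. For each solvent the two continuum models, the conductor-like one and SMD, give barriers within 0.5 kcal/mol of each other. Charges are IAO charges. The labelled atoms are C1, the methylene carbon of the chain; N3, the nitrogen with the methyl group; N2, the nitrogen with the acetyl group; and C4 and C5, the carbons of ethylene; at them C1-C4 and N2-C5 form, while C1-N3 and C4-C5 each drop to a single bond. Signs aside, the labelled atoms bear 0.21 e less charge at the transition state than at the reactant end of the path. In every 100 steps computed alike whose labelled atoms bear over 0.10 e less charge, signs aside, at the transition state, acetonitrile in the conductor-like model lowers the barrier in 31, raises it in 33 and leaves it about the same in 36: this step belongs to the 33 with the higher barrier; in SMD acetonitrile raises this step's barrier.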